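What sits on and next to the reacting atoms of `C[N:3]1C[C:1](N)=[CH:2]C[C:5]1=O>>C[N:3]1C[C@@:1]1(N)[C@H:2]1C[C:5]1=O`? C1 carries an amino group and C2 one hydrogen, and a double bond joins these two carbons; N3 carries a methyl group, and C5 is a carbonyl carbon bonded to N3. A carbon-carbon bond forms, a carbon-nitrogen bond forms, a carbon-nitrogen bond breaks and a carbon-carbon double bond becomes a single bond: this step and the other members of its class, steps that start from one molecule, taken from two public data sets and computed anew, share this pattern of bonds. Membership goes by the changing bonds and by which of them share an atom, not by what else the molecule bears; the largest member has 10 non-hydrogen atoms.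

What is the reactant? It is `C[N:3]1C[C:1](N)=[CH:2]C[C:5]1=O`, a six-membered cyclic amide with N3 and C5 as its amide atoms. One methylene group stands between N3 and C1, and another stands between C2 and C5.

Which bonds change? N3-C5 breaks, and the amide linkage opens. N3-C1 forms across one methylene group, and C5-C2 forms across the other. C1-C2 drops to a single bond.

What is new in the product, `C[N:3]1C[C@@:1]1(N)[C@H:2]1C[C:5]1=O`? It has two three-membered rings, linked by the bond C1-C2. One ring holds N3, C1 and a methylene carbon, and C1 now bears the amino group, N3, that methylene carbon and C2. The other ring holds C2, C5 and a methylene carbon, and C2 keeps one hydrogen. C5 is now a ketone carbon, and N3 is an amine nitrogen.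

Electronic energies in the gas phase, barriers from the minimum at the reactant end of the path; both levels on geometries from B3LYP-D3(BJ)/def2-SVP. At B3LYP/def2-SVP this step's barrier is 94.7 kcal/mol, at B3LYP-D3(BJ)/def2-SVP 93.7 kcal/mol: a move by -1.0 kcal/mol. Among the 182 steps of its class computed alike the median move is -0.7 kcal/mol; between -1.8 kcal/mol and +0.2 kcal/mol lie eight of ten: this step lies inside that span. A median move of -0.7 kcal/mol is less than the scatter around it: the allowance counts for more than the median; for a next step of this class computed alike, add the class's median to its barrier at B3LYP/def2-SVP and allow 1.1 kcal/mol either way for the barrier at B3LYP-D3(BJ)/def2-SVP: of the steps counted, eight of ten or more bear that out. Left as it stands, this step's 94.7 kcal/mol at B3LYP/def2-SVP lies 1.0 kcal/mol from its barrier at B3LYP-D3(BJ)/def2-SVP; with the median added the sum reads 94.0 kcal/mol and misses by 0.3 kcal/mol: within the allowance. This step is itself among the 182 steps counted.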